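Start with the groups on the reacting atoms, and read them from the drawing: `[F:6][C:4][F:7].CC(=O)OCC(C)(C)[C:9]#[CH:5]>>CC(=O)OCC(C)(C)[C:9]1=[CH:5][C@@:4]1([F:6])[F:7]`. The step drawn here, read from left to right, is an addition of a singlet carbene to an alkyne (a cyclopropene forms). What sits on the carbene carbon? In `[F:6][C:4][F:7]`, C4 carries two fluorine atoms, F6 and F7, and has no other neighbour. What do you find in the alkyne `[CH:5]#[C:9]C(C)(C)COC(C)=O`? You have a terminal triple bond between C5 and C9. C5 bears one hydrogen. C9 bears a quaternary carbon, which holds two methyl groups and a methylene group. That methylene group leads through an oxygen atom to an acetyl group, so this end of the molecule is an acetate ester. Which bonds must form? There are two, C4-C5 and C4-C9, and they join the one carbene carbon to both alkyne carbons. What is new in `CC(=O)OCC(C)(C)[C:9]1=[CH:5][C:4]1([F:6])[F:7]`? You now see a three-membered carbon ring of C4, C5 and C9, with a double bond between C5 and C9 and with C4 as the ring carbon that bears both fluorine atoms. Counted from the separated molecules: electronic energies, gas phase, geometries from B3LYP-D3(BJ)/def2-SVP throughout. The barrier of this step: 4.7 kcal/mol at B3LYP-D3(BJ)/def2-SVP; 7.8 kcal/mol at B3LYP-D3(BJ)/def2-TZVP; the move, +3.1 kcal/mol. Its class, 82 steps computed alike, has a median of +2.9 kcal/mol for that change, with eight of ten from +2.0 kcal/mol to +3.5 kcal/mol: this step lies inside that span. For a next step of this class computed alike, add the class's median to its barrier at B3LYP-D3(BJ)/def2-SVP and allow 0.9 kcal/mol either way for the barrier at B3LYP-D3(BJ)/def2-TZVP: in the class itself that held for eight of ten or more of the steps. With nothing added this step's barriers at B3LYP-D3(BJ)/def2-SVP and at B3LYP-D3(BJ)/def2-TZVP lie 3.1 kcal/mol apart; the class's median added gives a sum of 7.6 kcal/mol, 0.2 kcal/mol away: within the allowance. The 82 steps counted include this step.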